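What may be said before any calculation speaks? Only what the drawing holds. The azide `Fc1ccc([N:1]=[N+:8]=[N-:3])cc1` carries its fluorophenyl ring on N1. N8 stands in the middle of the three nitrogens, and N3 at the other end has no group on it. The alkyne `C[C:4]#[CH:2]` has a methyl group on C4 and a hydrogen on C2. The two ends of the azide differ, and the two ends of the alkyne differ as well. Two ways of joining them exist, and each closes a ring of five atoms made of three nitrogens and two carbons.

The first way is `Fc1ccc([N:1]=[N+:8]=[N-:3])cc1.C[C:4]#[CH:2]>>C[c:4]1[n:3][n:8][n:1](-c2ccc(F)cc2)[cH:2]1`. Here N1-C2 and N3-C4 form: the methyl-bearing carbon bonds to the end of the azide that has no group, and the substituted carbon at terminal nitrogen path ends in `C[c:4]1[cH:2][n:1](-c2ccc(F)cc2)[n:8][n:3]1`. In this product C2 lies between N1 and C4. The second way is `Fc1ccc([N:1]=[N+:8]=[N-:3])cc1.C[C:4]#[CH:2]>>C[c:4]1[n:1](-c2ccc(F)cc2)[n:8][n:3][cH:2]1`. Here N1-C4 and N3-C2 form, and the substituted carbon at substituted nitrogen path ends in `C[c:4]1[cH:2][n:3][n:8][n:1]1-c1ccc(F)cc1`. In this product C4 is bonded to N1, and the methyl group and the fluorophenyl ring stand on neighbouring ring atoms.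

The drawing stops there, and three questions stay open. How far have the new bonds come at each transition state? How high is each barrier? And is the gap between the two barriers wide enough to name one path?

One definition has to stand before any bond is judged. Bond orders are Wiberg bond orders in the IAO basis and charges are IAO charges, at B3LYP-D3(BJ)/def2-SVP.

Take the substituted carbon at terminal nitrogen path. What has to be known is the distance across each forming bond at the transition state, and whether one of the two bonds has moved on from the other. The calculation finds that N3-C4 at the transition state of the substituted carbon at terminal nitrogen path, 2.15 Å, is shorter than N1-C2, 2.21 Å. Can a difference in length be read as a difference in progress? On progress, N3-C4 and N1-C2 are about equally far along at the transition state of the substituted carbon at terminal nitrogen path.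

Now the substituted carbon at substituted nitrogen path, where the pairing is crossed: N1 meets C4 and N3 meets C2. The reacting atoms form a ring of five atoms at this transition state. What are the two distances here? In the optimised structure, N1-C4 at the transition state of the substituted carbon at substituted nitrogen path, 2.29 Å, is longer than N3-C2, 2.08 Å.

Lengths are geometry, and a sceptic wants the barriers as well. The convention comes before any energy. The setting, unless another is named: electronic energy, ωB97M-V/def2-TZVP//B3LYP-D3(BJ)/def2-SVP, the gas phase, with a barrier measured from the separated molecules.

How high is each barrier? Side by side, the barrier in electronic energy above the separated molecules at ωB97M-V/def2-TZVP//B3LYP-D3(BJ)/def2-SVP in the gas phase on the substituted carbon at substituted nitrogen path, 20.3 kcal/mol, and that on the substituted carbon at terminal nitrogen path, 20.9 kcal/mol, are about the same. How wide is the gap between them? The barrier in electronic energy above the separated molecules at ωB97M-V/def2-TZVP//B3LYP-D3(BJ)/def2-SVP in the gas phase of the substituted carbon at terminal nitrogen path and that of the substituted carbon at substituted nitrogen path lie 0.6 kcal/mol apart, which counts as about the same. Is that enough to name one path? The substituted carbon at substituted nitrogen path and the substituted carbon at terminal nitrogen path lie too close to name a winner.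

What remains to be asked is how the two transition states compare in detail. Where on the way from the starting molecules do they stand? The transition state is early in both paths. And the charges on the reacting atoms? At the unsubstituted end of the azide, the charge on N3 at the transition state of the substituted carbon at substituted nitrogen path, -0.14 e, and that at the transition state of the substituted carbon at terminal nitrogen path, -0.15 e, are about the same. The alkyne carbon with the hydrogen shows a charge of -0.23 e on C2 at the transition state of the substituted carbon at substituted nitrogen path and a charge of -0.20 e on C2 at the transition state of the substituted carbon at terminal nitrogen path. The methyl-bearing carbon shows a charge of 0.02 e on C4 at the transition state of the substituted carbon at substituted nitrogen path and a charge of -0.02 e on C4 at the transition state of the substituted carbon at terminal nitrogen path.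

Do the two products stand apart in energy? The reaction energy in electronic energy between the separate, relaxed molecules of the two sides at ωB97M-V/def2-TZVP//B3LYP-D3(BJ)/def2-SVP in the gas phase on the substituted carbon at substituted nitrogen path, -70.7 kcal/mol, and that on the substituted carbon at terminal nitrogen path, -71.1 kcal/mol, are about the same.

A sceptic asks, last of all, for a second reading of the two barriers. The barrier in electronic energy above the separated molecules at B3LYP-D3(BJ)/def2-SVP in the gas phase on the substituted carbon at substituted nitrogen path, 14.3 kcal/mol, and that on the substituted carbon at terminal nitrogen path, 15.2 kcal/mol, are about the same.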